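In `C[S@:8](=[O:1])[C:2](C)(C)[CH3:4]` the sulfur S8 carries three groups: a methyl group, the oxygen O1, and the quaternary carbon C2. C2 in turn bears three methyl groups, and one of them is labelled as C4 with its hydrogen H4. The oxygen O1 and the hydrogen H4 thus stand at the two ends of a chain of five atoms that runs through S8, C2 and C4. The products are `C[S:8][OH:1]` and `C[C:2](C)=[CH2:4]`, and a comparison of the drawn structures tells which bonds must change. H4-O1 forms, so the hydrogen ends on oxygen. H4-C4 breaks, and C2-S8 breaks, which separates the sulfur fragment from the carbon skeleton. C4-C2 rises to a double bond, and this gives the alkene, while S8-O1 drops to a single bond. All five changes belong to a single step, and at the saddle point the reacting atoms form a ring of five atoms.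

The saddle point and the minima on both sides were optimised at B3LYP-D3(BJ)/def2-SVP; each other level enters as a single point on those geometries. How high is the climb from the sulfoxide to this saddle point, and how much energy separates the two sides? As a convention, energies are given in electronic energy at B3LYP-D3(BJ)/def2-SVP in the gas phase, unless something else is named, and a barrier is counted from the reactant at its lowest located minimum. For the climb the calculation gives a barrier of 22.4 kcal/mol in electronic energy above the reactant at its lowest located minimum at B3LYP-D3(BJ)/def2-SVP in the gas phase. For the two sides it gives a reaction energy of 12.3 kcal/mol in electronic energy between the separate, relaxed molecules of the two sides at B3LYP-D3(BJ)/def2-SVP in the gas phase.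

How do these two numbers move when the level is changed? The level with the same basis set as the geometry's own comes next. Here the calculation gives a barrier of 24.9 kcal/mol in electronic energy above the reactant at its lowest located minimum at PBE0-D3(BJ)/def2-SVP//B3LYP-D3(BJ)/def2-SVP in the gas phase. Set against the geometry's own level, in electronic energy in the gas phase, the change from B3LYP-D3(BJ)/def2-SVP to PBE0-D3(BJ)/def2-SVP//B3LYP-D3(BJ)/def2-SVP raises the barrier, counted from the reactant at its lowest located minimum, by 2.5 kcal/mol. The energy between the two sides comes out as a reaction energy of 16.8 kcal/mol in electronic energy between the separate, relaxed molecules of the two sides at PBE0-D3(BJ)/def2-SVP//B3LYP-D3(BJ)/def2-SVP in the gas phase.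

Two levels with the other basis set remain. With one of them the calculation gives a barrier of 33.9 kcal/mol in electronic energy above the reactant at its lowest located minimum at M06-2X/def2-TZVP//B3LYP-D3(BJ)/def2-SVP in the gas phase. As for the shift, in electronic energy in the gas phase, the change from B3LYP-D3(BJ)/def2-SVP to M06-2X/def2-TZVP//B3LYP-D3(BJ)/def2-SVP raises the barrier, counted from the reactant at its lowest located minimum, by 11.5 kcal/mol. The products and the reactant are then separated by a reaction energy of 17.0 kcal/mol in electronic energy between the separate, relaxed molecules of the two sides at M06-2X/def2-TZVP//B3LYP-D3(BJ)/def2-SVP in the gas phase.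

With the remaining level the calculation gives a barrier of 34.8 kcal/mol in electronic energy above the reactant at its lowest located minimum at ωB97X-D/def2-TZVP//B3LYP-D3(BJ)/def2-SVP in the gas phase. Against the starting value, in electronic energy in the gas phase, the change from B3LYP-D3(BJ)/def2-SVP to ωB97X-D/def2-TZVP//B3LYP-D3(BJ)/def2-SVP raises the barrier, counted from the reactant at its lowest located minimum, by 12.4 kcal/mol. For the two sides the calculation gives a reaction energy of 18.8 kcal/mol in electronic energy between the separate, relaxed molecules of the two sides at ωB97X-D/def2-TZVP//B3LYP-D3(BJ)/def2-SVP in the gas phase.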